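`c1cncc(-c2cnc[c:9]([N:4]=[N+:7]=[N-:5])[n:6]2)c1`

A: The azide group sits on C9 of the pyrazine ring, right beside the ring nitrogen N6, and the pyridine ring stands on the other carbon next to N6. The step as drawn is `c1cncc(-c2cnc[c:9]([N:4]=[N+:7]=[N-:5])[n:6]2)c1>>c1cncc(-c2cnc[c:9]3[n:4][n:7][n:5][n:6]23)c1`.

B: What kind of step is that?

A: As drawn, from left to right, this step is an azide-tetrazole ring closure.

B: Which bond is new?

A: N6-N5 forms, between the ring nitrogen and the terminal azide nitrogen. The product carries a new five-membered ring fused to the pyrazine ring.

B: What would one guess for the climb from the structures alone?

A: The forecaster reasoned that the azide must bend and swing round until N5 reaches N6. It expected the lone pair of N6 to be delivered into N5. The forecaster judged that the electron-poor ring should weaken N6 as a donor and should give a barrier above that of an electron-rich azine.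

B: And the balance between the two ends?

A: The forecaster argued that a new bond and a new five-membered ring should favour the product. It expected the pyrazine ring to lose some of its stabilisation once the lone pair of N6 is engaged in the new ring. The forecaster concluded that the closure should be mildly exothermic.

B: Now the calculation. Which barrier do we mean?

A: Here the level is ωB97M-V/def2-TZVP//B3LYP-D3(BJ)/def2-SVP in the gas phase, energies are told in electronic energy and a barrier is measured from the reactant at its lowest located minimum, save where something else is named. The calculation gives a 20.8 kcal/mol barrier above the reactant at its lowest located minimum, in electronic energy at ωB97M-V/def2-TZVP//B3LYP-D3(BJ)/def2-SVP in the gas phase.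

B: And the forecast of that barrier?

A: The blind forecast of 22.0 kcal/mol for the barrier in electronic energy above the reactant at its lowest located minimum at ωB97M-V/def2-TZVP//B3LYP-D3(BJ)/def2-SVP in the gas phase was 1.2 kcal/mol too high, which counts as a hit.

B: Add the zero-point energy.

A: That correction brings us to a 20.3 kcal/mol barrier above the reactant at its lowest located minimum, in electronic energy with zero-point energy at ωB97M-V/def2-TZVP//B3LYP-D3(BJ)/def2-SVP in the gas phase.

B: And what is the enthalpy of activation, exactly?

A: It is the heat content of the transition state minus that of the reactant, with zero-point and thermal vibrational energy counted in. For this saddle point we have a 19.7 kcal/mol barrier above the reactant at its lowest located minimum, in enthalpy at ωB97M-V/def2-TZVP//B3LYP-D3(BJ)/def2-SVP in the gas phase.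

B: What comes next?

A: The first value there is a 21.8 kcal/mol barrier above the reactant at its lowest located minimum, in free energy (harmonic, 1 atm) at ωB97M-V/def2-TZVP//B3LYP-D3(BJ)/def2-SVP in the gas phase. Next comes a 21.3 kcal/mol barrier above the reactant at its lowest located minimum, in free energy (low modes after Grimme, 1 atm) at ωB97M-V/def2-TZVP//B3LYP-D3(BJ)/def2-SVP in the gas phase.

B: And the standard state?

A: Switching it gives a 21.8 kcal/mol barrier above the reactant at its lowest located minimum, in free energy (harmonic, 1 M) at ωB97M-V/def2-TZVP//B3LYP-D3(BJ)/def2-SVP in the gas phase. Its partner is a 21.3 kcal/mol barrier above the reactant at its lowest located minimum, in free energy (low modes after Grimme, 1 M) at ωB97M-V/def2-TZVP//B3LYP-D3(BJ)/def2-SVP in the gas phase.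

B: Where does the step lead?

A: The path ends with a reaction energy of -1.6 kcal/mol between the minima at the two ends of the path, in electronic energy at ωB97M-V/def2-TZVP//B3LYP-D3(BJ)/def2-SVP in the gas phase. The two species show a reaction energy of -1.6 kcal/mol between the reactant and the product, each at its lowest located minimum, in electronic energy at ωB97M-V/def2-TZVP//B3LYP-D3(BJ)/def2-SVP in the gas phase. Beside these stands a reaction energy of 4.3 kcal/mol between the minima at the two ends of the path, in electronic energy at B3LYP-D3(BJ)/def2-SVP in the gas phase. The blind forecast of -4.0 kcal/mol for the reaction energy in electronic energy between the reactant and the product, each at its lowest located minimum at ωB97M-V/def2-TZVP//B3LYP-D3(BJ)/def2-SVP in the gas phase was 2.4 kcal/mol too low.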